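At the reactant end of the path no bond has yet started to change, and the step stands as `C[Si](C)(C)[C:10]1=[CH:4][C:9](=[O:6])[C:8](=[O:5])[O:1]1>>C[Si](C)(C)[C:10]([CH:4]=[C:9]=[O:6])=[O:1].[C-:8]#[O+:5]`. The step drawn here, read from left to right, is a loss of carbon monoxide from a furan-2,3-dione to an alpha-oxoketene.

The reactant `C[Si](C)(C)[C:10]1=[CH:4][C:9](=[O:6])[C:8](=[O:5])[O:1]1` is a five-membered ring of one oxygen and four carbons, closed through O1, C8, C9, C4 and C10. C8 and C9 are neighbouring ring carbons, and each carries a carbonyl oxygen outside the ring: O5 on C8 and O6 on C9. C8 is also bonded to the ring oxygen O1, which joins C10 on its other side. C4 and C10 are linked by the one carbon-carbon double bond of the ring. C4 carries a hydrogen. C10 carries the trimethylsilyl group, bonded through silicon, and this group stands directly on a reacting atom, with O1 and C4 as the ring neighbours of its carbon. No other substituent stands on the ring.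

Two bonds break in this step and none forms. O1-C8 breaks, which opens the ring at the oxygen. C8-C9 breaks, which detaches C8 and its oxygen O5 from the remaining atoms. That unit leaves as carbon monoxide, `[C-:8]#[O+:5]`, and C8-O5 rises to a triple bond. The four remaining ring atoms stay connected as an open chain running from O1 through C10 and C4 to C9, with O6 at its end. O1-C10 rises to a double bond, and C10 becomes a carbonyl carbon that still holds the trimethylsilyl group. C4-C10 drops to a single bond. C9-C4 rises to a double bond, and C9, still bonded to O6, becomes the ketene carbon between C4 and O6. C4 keeps its hydrogen and stands between the carbonyl carbon C10 and the ketene carbon C9. The product `C[Si](C)(C)C(=O)C=C=O` has no ring.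

The two drawn ends give these changes as a whole, and they carry no distances. The question for the path is how far O1-C8 and C8-C9 have come at the saddle point.

At B3LYP-D3(BJ)/def2-SVP in the gas phase: electronic energies, counted from the minimum at the reactant end of the path; a bond's progress is the share made of its change in Wiberg bond order between the path's two ends. The step has a barrier of 29.7 kcal/mol and a reaction energy of +20.9 kcal/mol. The saddle point in numbers: O1-C8 2.05 Å (bond order 0.27) and C8-C9 2.10 Å (bond order 0.34). At the saddle point the two breaking bonds have come 67% of their way on the mean; its class, 158 steps computed alike, has a median of 69%, with eight of ten from 65% to 74%: this step lies inside that span. Of these steps the half with a reaction energy of +18.8 kcal/mol or under has its saddle points at a median of 67%, the other half at 72%: in this class the bonds have come less far at the saddle points of the less uphill steps; this step is of the more uphill half. Three classes computed alike, in the order of their median reaction energies, each with that median and with the median of how far the bonds have come at its saddle points: a 1,3-dipolar cycloaddition of a nitrile sulfide to an alkyne, 205 steps: -75.4 kcal/mol, 18%; a [2+2] cycloaddition of a ketene with an alkene to a cyclobutanone, 53 steps: -28.4 kcal/mol, 41%; this step's class, 158 steps: +18.8 kcal/mol, 69%. Of every 100 steps of this step's class 78 have the bond in O1-C8's place further along at the saddle point, 0 the one in C8-C9's place, and in 22 the two are level or no call can be made; for this step no call can be made.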